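`CC[C@@:5]1([Cl:7])[N:2]=[N:3]1`

An ethyl group and a chlorine atom, Cl7, sit on the same carbon, C5, in `CC[C@@:5]1([Cl:7])[N:2]=[N:3]1>>CC[C:5][Cl:7].[N:2]#[N:3]`. The step drawn here, read from left to right, is a loss of dinitrogen from a diazirine to a carbene.

Start with the left side. The starting material is one neutral molecule with a single ring, and that ring has three atoms: the carbon C5 and the two nitrogens N2 and N3. C5 has four bonds and carries no hydrogen: one bond goes to the methylene end of the ethyl group, one to Cl7, one to N2 and one to N3. The two nitrogens carry no substituents. Each is bonded to C5 and to the other nitrogen, and N2-N3 is drawn as a double bond. No formal charge stands on any atom. The methylene carbon of the ethyl group holds two hydrogens and the methyl carbon holds three; these atoms carry no labels, and none of their bonds is among those that change. Chlorine is the one heteroatom outside the ring, and Cl7 stays on C5 from left to right.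

Now the right side. One molecule goes in with no partner, and two molecules come out. Two bonds must break, C5-N2 and C5-N3. Both are ring bonds, so the right side has no ring. N2-N3 rises to a triple bond, and the two nitrogens stand on their own as dinitrogen, `N#N`. The other fragment is the carbene `CC[C:5][Cl:7]`, in which C5 bears two groups, the ethyl group and Cl7.

Both barriers count from the reactant at its lowest located minimum, at B3LYP-D3(BJ)/def2-SVP, with geometries and harmonic frequencies of that level, as an ideal gas at 298.15 K and 1 atm; in this class one molecule passes through the saddle point. Added here are the changes in zero-point energy and thermal enthalpy and the entropy term, which is minus the temperature times the change in entropy. A correction of -2.5 kcal/mol leads from 34.2 kcal/mol in electronic energy to 31.7 kcal/mol in free energy. By itself the entropy term is -0.4 kcal/mol: on one molecule's way to the saddle point, translation and nearly all rotation stay as they were. 53 reactions counted for the class: a median correction of -2.1 kcal/mol, four in five between -2.8 kcal/mol and -1.3 kcal/mol; here it lies inside that range. Among these reactions a correction of -2.1 kcal/mol brought the electronic barrier to the one in free energy, within a margin of 0.8 kcal/mol, in at least four cases in five. 34.2 kcal/mol less 2.1 kcal/mol leaves 32.1 kcal/mol; computed: 31.7 kcal/mol; the gap, 0.4 kcal/mol, lies inside the margin.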